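Groups at the reacting atoms, as drawn in `[H]/[N:2]=[C:6](/O)C[N:1](C)[CH:8]=C`: C6 carries a hydroxyl group, is double-bonded to N2, and is joined to a methylene carbon, and that methylene is the link to N1. N2 carries one hydrogen and is otherwise bonded to C6 alone. N1 is a tertiary amine nitrogen with three carbon substituents: that methylene, a methyl group and a vinyl group. C8 is the vinyl carbon attached to N1; it bears one hydrogen and is double-bonded to a terminal methylene carbon. The molecule is neutral and open-chain. The whole step is drawn as `[H]/[N:2]=[C:6](/O)C[N:1](C)[CH:8]=C>>C=[CH:8][NH:2][C:6]1(O)C[N:1]1C`. What is called its class here: steps of two public data sets, computed anew, whose bonds form, break and change in order between the same elements and in the same pattern as this one's.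

So the vinyl group changes nitrogen, and the chain closes on itself. N1-C8 breaks. C8-N2 forms, which puts the vinyl group on N2. N1-C6 forms, joining the amine nitrogen to the carbon that bears the hydroxyl group. C6-N2 drops to a single bond. The double bond between C8 and its terminal carbon is drawn the same on both sides, and the methyl group stays on N1. At the saddle point the reacting atoms N1, C6, N2 and C8 form a ring of four atoms.

What is new in the product `C=[CH:8][NH:2][C:6]1(O)C[N:1]1C` is a three-membered ring made of N1, C6 and the methylene carbon. C6 is now a ring carbon bearing the hydroxyl group and N2, and N2 is a neutral amino nitrogen with its hydrogen and the vinyl group.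

Geometries from B3LYP-D3(BJ)/def2-SVP; on them electronic energies in the gas phase, barriers from the minimum at the reactant end of the path. This step's barrier is 90.6 kcal/mol at B3LYP/def2-SVP and 90.6 kcal/mol at B3LYP-D3(BJ)/def2-SVP: it moves by 0.0 kcal/mol. Of its class 101 steps are computed alike: for them that move has a median of -0.6 kcal/mol, and eight of ten lie between -1.7 kcal/mol and +0.2 kcal/mol: this step lies inside that span. In eight of ten or more of these steps the class's median, added to the barrier at B3LYP/def2-SVP, gave the barrier at B3LYP-D3(BJ)/def2-SVP to within 1.1 kcal/mol: on a next step of the class computed alike allow for that much. This step's own sum, 90.0 kcal/mol, misses its barrier at B3LYP-D3(BJ)/def2-SVP by 0.6 kcal/mol: within the allowance; with nothing added the two barriers lie 0.0 kcal/mol apart; this step is one of the 101 steps counted.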